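`C[CH:5]([CH:7]=O)[CH2:8][N:2](N)N`

Let us draw the ring in which the bonds change: N2, C7, C5 and C8, four atoms, and that is the ring of the reacting atoms at the saddle point. The whole step on the board is `C[CH:5]([CH:7]=O)[CH2:8][N:2](N)N>>C[CH:5]=[CH2:8].N[N:2](N)[CH:7]=O`.

We start from `C[CH:5]([CH:7]=O)[CH2:8][N:2](N)N`. C5 carries a methyl group, the formyl carbon C7 and the methylene C8. C8 is joined to N2, and N2 bears two amino groups. Now we read off what must happen. The bond N2-C7 forms. The bond C5-C7 breaks. The bond C8-N2 breaks. The bond C5-C8 rises to a double bond. The formyl group passes from carbon to nitrogen, and we are left with propene, `C=CC`, and the formylated nitrogen fragment, `NN(N)C=O`.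

The saddle point and the minima on both sides of it were optimised at B3LYP-D3(BJ)/def2-SVP; every other level we name is a single point on those structures. That leaves us with questions for the board. How high is the barrier of this four-atom exchange? What does the dispersion term do to it? What happens to the number when we go to each of the other levels? And where do the two ends of the path lie relative to each other?

Before any energy, our convention: unless something else is named, an energy here is an electronic energy at B3LYP-D3(BJ)/def2-SVP in the gas phase, and a barrier is counted from the minimum at the reactant end of the path.

We take the shifts before the barriers, beginning with the dispersion term: at B3LYP-D3(BJ)/def2-SVP, in electronic energy, the D3(BJ) dispersion term moves the barrier, counted from the minimum at the reactant end of the path, by 0.5 kcal/mol, which counts as about the same. Next we change level: set against B3LYP-D3(BJ)/def2-SVP, M06-2X/def2-TZVP//B3LYP-D3(BJ)/def2-SVP raises the barrier, counted from the minimum at the reactant end of the path, by 3.8 kcal/mol, both in electronic energy in the gas phase. Then the remaining one: set against B3LYP-D3(BJ)/def2-SVP, ωB97M-V/def2-TZVP//B3LYP-D3(BJ)/def2-SVP raises the barrier, counted from the minimum at the reactant end of the path, by 3.9 kcal/mol, both in electronic energy in the gas phase.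

Now the barriers themselves, in that order of levels: keeping the structures of the saddle point and of the minima on both sides as B3LYP-D3(BJ)/def2-SVP gave them, the barrier in electronic energy above the minimum at the reactant end of the path in the gas phase is 53.2 kcal/mol at B3LYP-D3(BJ)/def2-SVP, 53.7 kcal/mol at B3LYP/def2-SVP, 57.0 kcal/mol at M06-2X/def2-TZVP and 57.0 kcal/mol at ωB97M-V/def2-TZVP.

The reaction energies get their own corner of the board. At the geometry's own level the calculation finds a -1.2 kcal/mol reaction energy in electronic energy between the minima at the two ends of the path at B3LYP-D3(BJ)/def2-SVP in the gas phase. With the dispersion term left out we have a -2.7 kcal/mol reaction energy in electronic energy between the minima at the two ends of the path at B3LYP/def2-SVP//B3LYP-D3(BJ)/def2-SVP in the gas phase. The next single point yields a 0.0 kcal/mol reaction energy in electronic energy between the minima at the two ends of the path at M06-2X/def2-TZVP//B3LYP-D3(BJ)/def2-SVP in the gas phase. The closing entry is a 0.9 kcal/mol reaction energy in electronic energy between the minima at the two ends of the path at ωB97M-V/def2-TZVP//B3LYP-D3(BJ)/def2-SVP in the gas phase.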